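`Br[C:5]#[N+:8][O-:9].CC(=O)[C:2]1=[CH:6]C(=O)C=CC1=O`

Five atoms make up the ring in which everything happens: C5, N8 and O9 from the bromonitrile oxide `Br[C:5]#[N+:8][O-:9]`, and C6 and C2 from the acetyl quinone `CC(=O)[C:2]1=[CH:6]C(=O)C=CC1=O`. In the first partner C5 carries the bromine and is drawn with a triple bond to N8, which bears a positive charge and holds the negatively charged O9. In the second partner C2 carries the acetyl group and C6 carries a hydrogen, and the two are joined by one of the double bonds of the six-membered ring.

The product `CC(=O)[C@:2]12C(=O)C=CC(=O)[C@H:6]1[C:5](Br)=[N:8][O:9]2` shows what has to be done. C5-C6 forms and O9-C2 forms, two new bonds, so a five-membered ring ends up fused to the quinone ring. C5-N8 drops to a double bond, and C6-C2 drops to a single bond. The bromine stays on C5 and the acetyl group stays on C2, now a carbon with four different neighbours.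

That leaves the things a drawing does not tell. How high is the climb? Where along the path does the top lie? Do the two new bonds close as a pair, or one after the other?

Two conventions come before any figure. Throughout, energies are given in electronic energy at B3LYP-D3(BJ)/def2-SVP in the gas phase, unless something else is named, and a barrier is counted from the complex of the two partners. Also, by bond order is meant the Wiberg bond order in the IAO basis, by charge the IAO charge.

Start at the reactant end and look at the two gaps that have to close, carbon to carbon on one side and oxygen to carbon on the other. In the calculation, at 2% of the stretch of the path in which the bonds change the electronic energy at B3LYP-D3(BJ)/def2-SVP in the gas phase is 3.7 kcal/mol above the complex of the two partners, with C5-C6 at 2.55 Å (bond order 0.07), O9-C2 at 2.60 Å (0.05).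

Next comes the top of the hill. The computed path has a barrier of 7.7 kcal/mol in electronic energy above the complex of the two partners at B3LYP-D3(BJ)/def2-SVP in the gas phase. Energies recomputed on the same geometries yield a barrier of 10.9 kcal/mol in electronic energy above the complex of the two partners at ωB97M-V/def2-TZVP//B3LYP-D3(BJ)/def2-SVP in the gas phase. As for its place, the transition state lies at 29% of the stretch of the path in which the bonds change, and judged by how far the bond changes have come, the transition state is early.

How do the two gaps stand at that top? There, at 29% of the stretch of the path in which the bonds change the electronic energy at B3LYP-D3(BJ)/def2-SVP in the gas phase is 7.7 kcal/mol above the complex of the two partners, with C5-C6 at 2.17 Å (bond order 0.29), O9-C2 at 2.37 Å (0.17).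

Beyond the top the question is the sequence of the two closures. A way to pin it down is to ask where each bond passes the middle of its own change. For the carbon-carbon bond, C5-C6 reaches half of its change at 42% of the stretch of the path in which the bonds change; for the oxygen-carbon bond, O9-C2 reaches half of its change at 62% of that stretch. On the sequence as a whole, along the path O9-C2 lags behind C5-C6, and the path runs in one stage.

What remains is the product end, where the thing to look at is the finished five-membered ring and the energy at which it sits. At that end, at 100% of the stretch of the path in which the bonds change the electronic energy at B3LYP-D3(BJ)/def2-SVP in the gas phase is 27.6 kcal/mol below the complex of the two partners, with C5-C6 at 1.53 Å (bond order 0.95), O9-C2 at 1.56 Å (0.83).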